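`[H]/N=[CH:6]/[NH:2]CO.C=[CH2:5]`

The ring of four reacting atoms at the saddle point of this step is made up of C6, N2, H5 and C5, and the reaction is drawn as `[H]/N=[CH:6]/[NH:2]CO.C=[CH2:5]>>OC[NH2:2].[H]/N=[CH:6]/[CH:5]=C`. The steps classed with this one are steps that start from two molecules, taken from a public data set and computed anew; they share one pattern of bonds with it: a carbon-carbon bond forms, a hydrogen-nitrogen bond forms, a carbon-hydrogen bond breaks and a carbon-nitrogen bond breaks. The class takes in which changing bonds share an atom and leaves out all else in a structure; in size the members go up to 10 non-hydrogen atoms. One reactant is an amidine in which C6 carries one hydrogen, a double bond to an imine nitrogen bearing one hydrogen, and a single bond to N2. N2 carries one hydrogen and a hydroxymethyl group, whose carbon bears a hydroxyl group and two hydrogens. The other reactant is ethene, in which C5 carries H5, a second hydrogen and a double bond to a methylene end. Neither molecule carries a formal charge. Between these atoms, C6-C5 forms, joining the amidine carbon to ethene; N2-H5 forms on the single-bonded nitrogen of the amidine; C5-H5 breaks on ethene; and N2-C6 breaks inside the amidine. Two molecules result. One is aminomethanol, in which N2 now bears two hydrogens and the hydroxymethyl group. The other is an open chain of four non-hydrogen atoms, with the new C6-C5 bond at its centre: C6 now bears C5 in place of N2, and C5 now bears one hydrogen. One level throughout, B3LYP-D3(BJ)/def2-SVP, gas phase, geometries and harmonic frequencies included; in this class two molecules meet at the saddle point; each barrier is taken from the separated molecules. To the electronic barrier is added the change in zero-point energy, the energy that a molecule's vibrations keep even at absolute zero. For this step the calculation gives 73.8 kcal/mol in electronic energy and 72.0 kcal/mol with zero-point energy: its correction is -1.8 kcal/mol. 130 of this class's steps give a median correction of -1.6 kcal/mol; their middle four fifths span -2.6 kcal/mol to -0.4 kcal/mol; the step told here lies inside that range. A margin of 1.2 kcal/mol around the electronic barrier less 1.6 kcal/mol took in at least four in five of these steps: keep it for a further step. For this step the median correction gives 72.2 kcal/mol, the computed barrier 72.0 kcal/mol: a gap of 0.2 kcal/mol, inside the margin.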